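`C[C@:5]1(Cl)[CH:2]=[CH:8][O:1]1`

The question is which quantity changes from member to member along with the barrier in the ring opening of these six compounds. Every reactant carries a methyl group and one further group on C5, and that further group is what varies. Each reactant is drawn as a four-membered ring with one double bond. C5 is bonded to O1 and to C2, C2 is joined by the double bond to C8, and C8 closes the ring through O1. C2 and C8 each carry one hydrogen, so all the variation sits on C5.

The chloro member serves as the example: `C[C@:5]1(Cl)[CH:2]=[CH:8][O:1]1>>C/[C:5](Cl)=[CH:2]\[CH:8]=[O:1]`. The O1-C5 bond breaks and the ring opens to a chain. C2-C5 rises to a double bond, O1-C8 rises to a double bond, and C8-C2 drops to a single bond. These changes are the same in all six members.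

The atom bonded to C5 sorts the varied groups into three sets. In the chloro member `C[C@]1(Cl)C=CO1` and the fluoro member `C[C@]1(F)C=CO1` it is a halogen. In the isopropoxy member `CC(C)O[C@]1(C)C=CO1` it is an oxygen, which bears the isopropyl group. In the other three it is a carbon. The tert-butyl member `CC(C)(C)[C@]1(C)C=CO1` has a carbon with three methyl groups there, while the 4-methoxyphenyl member `COc1ccc([C@]2(C)C=CO2)cc1` and the 3-methoxyphenyl member `COc1cccc([C@@]2(C)C=CO2)c1` have a carbon of a benzene ring, and these two differ in the place of the methoxy group on that ring.

How high is the barrier for each of the six? Does it go along with the O1-C5 distance at the transition state, or with the energy of the whole reaction?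

Throughout, barriers are counted from the reactant at its lowest located minimum; unless something else is named they are given in electronic energy, in the gas phase, at ωB97M-V/def2-TZVP//B3LYP-D3(BJ)/def2-SVP. The calculation places the six members in rising order of the barrier in electronic energy above the reactant at its lowest located minimum at ωB97M-V/def2-TZVP//B3LYP-D3(BJ)/def2-SVP in the gas phase: the isopropoxy member, 12.1 kcal/mol; the 4-methoxyphenyl member, 21.3 kcal/mol; the fluoro member, 23.0 kcal/mol; the chloro member, 24.5 kcal/mol, and the 3-methoxyphenyl member, 24.7 kcal/mol, about the same; the tert-butyl member, 27.5 kcal/mol. Between them lies a range of 15.4 kcal/mol between the lowest and the highest value of the barrier in electronic energy above the reactant at its lowest located minimum at ωB97M-V/def2-TZVP//B3LYP-D3(BJ)/def2-SVP in the gas phase in the series.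

How far apart are O1 and C5 at the saddle point? The optimised structures have O1-C5 at 2.02 Å at the transition state of the chloro member, O1-C5 at 2.11 Å at the transition state of the isopropoxy member and O1-C5 at 2.07 Å at the transition state of the 4-methoxyphenyl member. The remaining three show O1-C5 at 2.10 Å at the transition state of the tert-butyl member, O1-C5 at 2.02 Å at the transition state of the fluoro member and O1-C5 at 2.07 Å at the transition state of the 3-methoxyphenyl member. Does this distance go along with the barrier?

Among the six members, in six of the nine pairs that differ in both, the lower barrier in electronic energy above the reactant at its lowest located minimum at ωB97M-V/def2-TZVP//B3LYP-D3(BJ)/def2-SVP in the gas phase goes with the longer O1-C5 distance at the transition state, in the other three with the shorter: the two do not go one way together; in five further pairs the barrier differs though that distance does not.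

Next comes the bond order of the same bond, and by bond order is meant the Wiberg bond order in the IAO basis, at B3LYP-D3(BJ)/def2-SVP. How far has O1-C5 come on its way from reactant to product at the transition state? O1-C5 stands at 54% of its change in bond order at the transition state of the chloro member, O1-C5 stands at 64% of its change in bond order at the transition state of the isopropoxy member, and O1-C5 stands at 59% of its change in bond order at the transition state of the 4-methoxyphenyl member. Likewise, O1-C5 stands at 59% of its change in bond order at the transition state of the tert-butyl member, O1-C5 stands at 55% of its change in bond order at the transition state of the fluoro member, and O1-C5 stands at 57% of its change in bond order at the transition state of the 3-methoxyphenyl member. On the place of the saddle point along the path, the transition state of the isopropoxy member is late.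

The remaining quantity belongs to the whole step, from the closed ring to the open chain. The calculation sets a reaction energy of -23.3 kcal/mol in electronic energy between the separate, relaxed molecules of the two sides at ωB97M-V/def2-TZVP//B3LYP-D3(BJ)/def2-SVP in the gas phase for the chloro member beside a reaction energy of -24.5 kcal/mol in electronic energy between the separate, relaxed molecules of the two sides at ωB97M-V/def2-TZVP//B3LYP-D3(BJ)/def2-SVP in the gas phase for the isopropoxy member. The next two members come with a reaction energy of -23.9 kcal/mol in electronic energy between the separate, relaxed molecules of the two sides at ωB97M-V/def2-TZVP//B3LYP-D3(BJ)/def2-SVP in the gas phase for the 4-methoxyphenyl member and a reaction energy of -21.0 kcal/mol in electronic energy between the separate, relaxed molecules of the two sides at ωB97M-V/def2-TZVP//B3LYP-D3(BJ)/def2-SVP in the gas phase for the tert-butyl member. The remaining pair stands at a reaction energy of -21.9 kcal/mol in electronic energy between the separate, relaxed molecules of the two sides at ωB97M-V/def2-TZVP//B3LYP-D3(BJ)/def2-SVP in the gas phase for the fluoro member and a reaction energy of -23.0 kcal/mol in electronic energy between the separate, relaxed molecules of the two sides at ωB97M-V/def2-TZVP//B3LYP-D3(BJ)/def2-SVP in the gas phase for the 3-methoxyphenyl member. Does the reaction energy go along with the barrier here?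

Among the six members, in eight of the ten pairs that differ in both, the lower barrier in electronic energy above the reactant at its lowest located minimum at ωB97M-V/def2-TZVP//B3LYP-D3(BJ)/def2-SVP in the gas phase goes with the lower reaction energy between the separate, relaxed molecules of the two sides, in the other two with the higher; in four further pairs the barrier differs though the reaction energy does not.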